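Which bonds have to be made and broken, by their atom labels, when you read this step from left to right: `c1ccc([C:2]2=[CH:3][C:6](=[O:5])[C:1](=[O:9])[O:7]2)c(-c2ccncc2)c1>>c1ccc([C:2]([CH:3]=[C:6]=[O:5])=[O:7])c(-c2ccncc2)c1.[C-:1]#[O+:9]`? The step drawn here, read from left to right, is a loss of carbon monoxide from a furan-2,3-dione to an alpha-oxoketene. Two bonds break, O7-C1 and C1-C6, and you will notice that both of them end at C1. Is any new pair of atoms joined? No: every bond on the product side links two atoms that are already bonded in the reactant.

What do you have on the left? One neutral molecule built on a five-membered ring of one oxygen and four carbons. Start at O7 and walk round: C1 carries O9 as a carbonyl oxygen, C6 carries O5 in the same way, then come C3 and C2, drawn with a double bond between them, and C2 closes back onto O7.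

And on the right? Two molecules. One is carbon monoxide, made of C1 and O9, and C1-O9 rises from a double bond to a triple bond. The other is an open chain of C2, C3 and C6, with O7 as the ketone oxygen on C2 and O5 as the ketene oxygen on C6. O7-C2 rises to a double bond. C6-C3 rises to a double bond. C3-C2 drops to a single bond.

What else stands at the reacting atoms? C3 carries one hydrogen. C2 carries a benzene ring, and the ortho position of that ring bears a pyridine ring, attached through the carbon opposite its nitrogen.

The level is B3LYP-D3(BJ)/def2-SVP in the gas phase, for geometries and harmonic frequencies too; a reaction energy here is the product side's energy less the reactant side's, taken between the separate, relaxed molecules of the two sides; throughout this class one molecule becomes two. This step has an electronic reaction energy of 21.4 kcal/mol; with zero-point energy it stands at 16.9 kcal/mol: a correction of -4.5 kcal/mol. Every vibration keeps some energy even at absolute zero, its zero-point energy; where one molecule splits, some of its vibrations turn into translation and rotation of the two parts, which takes from the product side's zero-point energy. Class aside, over 8,144 computed steps in which one molecule becomes two, none larger than 24 non-hydrogen atoms, the corrections centre on a median of -3.8 kcal/mol, with four in five between -5.0 kcal/mol and -2.4 kcal/mol; a step of an unknown class can go by this: take 3.8 kcal/mol off its electronic reaction energy, give or take 1.4 kcal/mol. The 350 steps counted for this class have their median correction at -4.3 kcal/mol, and four in five of the corrections lie between -4.5 kcal/mol and -3.9 kcal/mol; this step lies at the lower end of that range. With the class known, take 4.3 kcal/mol off a further step's electronic reaction energy to get the one with zero-point energy, with a margin of 0.4 kcal/mol (how far that range reaches from its median); the two margins come from how far the corrections scatter; the error of the level itself is in neither. For this step the count of molecules alone leads to 17.6 kcal/mol, the calculation to 16.9 kcal/mol: a gap of 0.7 kcal/mol, inside the count's margin of 1.4 kcal/mol. The class's rule, worked likewise: 21.4 kcal/mol less 4.3 kcal/mol gives 17.1 kcal/mol, 0.2 kcal/mol from the computed 16.9 kcal/mol, inside the class's margin of 0.4 kcal/mol; here the class's rule comes nearer. B3LYP-D3(BJ)/def2-SVP puts this step's electronic reaction energy too high: on the same geometries ωB97M-V/def2-TZVP gives +13.3 kcal/mol.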